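Notes to self on `C/[CH:5]=[C:9](\N)C[C:7](=O)[OH:8]>>C[CH:5]([OH:8])[C:9]1(N)C[C:7]1=O`. Start with what the drawing shows. The reactant `C/[CH:5]=[C:9](\N)C[C:7](=O)[OH:8]` has a double bond between C5 and C9. C5 carries a methyl group and one hydrogen. C9 carries the amino group and a methylene group, and that methylene leads on to C7, the carbon of the carboxylic acid. C7 bears the carbonyl oxygen and the hydroxyl oxygen O8. In the product `C[CH:5]([OH:8])[C:9]1(N)C[C:7]1=O` the atoms C9, the methylene carbon and C7 make a three-membered ring, C7 keeps its carbonyl oxygen, and O8 sits on C5 as an alcohol.

So the bookkeeping is this. C7-C9 forms. C5-O8 forms. C7-O8 breaks. C9-C5 drops to a single bond. The reacting atoms C5, C9, C7 and O8 form a ring of four atoms at the transition state. The hydroxyl group goes from the acid carbon to the outer alkene carbon, while the acid carbon attaches to the inner one.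

What would one expect from the structures alone? The forecaster reasoned that the ring closure puts the new carbon-carbon bond on the alkene carbon that normally does not attack in such an amino-substituted alkene. It thought that the product, a small-ring ketone plus a separate alcohol in place of an acid, should lie markedly above the reactant, and from that it expected a late transition state. The forecaster pictured a staged path, in which C7-C9 would tighten before O8 lets go of C7 and swings over to C5. The forecaster argued that the small ring, the unnatural polarity of the closure and the cleavage of a strong carbon-oxygen bond should combine to a very high barrier.

Two conventions before going along the path. On the words for bonding: by bond order is meant the Wiberg bond order in the IAO basis, by charge the IAO charge. On the energies: what follows is electronic energy at B3LYP-D3(BJ)/def2-SVP in the gas phase wherever nothing else is named, with each barrier counted from the minimum at the reactant end of the path.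

Now the walk, from the reactant end. What to look at near the start of the stretch is the distance of C7 from C9, the distance of O8 from C5, and the state of the acid's own carbon-oxygen bond: 4% into the stretch of the path in which the bonds change, the electronic energy at B3LYP-D3(BJ)/def2-SVP in the gas phase stands at 40.7 kcal/mol above the minimum at the reactant end of the path; C7-C9 is 2.08 Å long (bond order 0.08), C5-O8 is 2.29 Å long (0.02), C7-O8 is 1.39 Å long (1.01).

Next question: where is the top? According to the calculation, the transition state lies at 49% of the stretch of the path in which the bonds change. On the position: the blind forecast that the transition state would be late does not hold: judged by how far the bond changes have come, the transition state is central. For the two bonds to O8 there, at the transition state, C5-O8 and C7-O8 are about equally far along.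

How high is the top? The calculation gives a barrier of 87.9 kcal/mol in electronic energy above the minimum at the reactant end of the path at B3LYP-D3(BJ)/def2-SVP in the gas phase. The second level, on the same geometry, gives a barrier of 87.5 kcal/mol in electronic energy above the minimum at the reactant end of the path at ωB97M-V/def2-TZVP//B3LYP-D3(BJ)/def2-SVP in the gas phase. On the height: the blind forecast of 55.0 kcal/mol for the barrier in electronic energy above the minimum at the reactant end of the path at B3LYP-D3(BJ)/def2-SVP in the gas phase came out 32.9 kcal/mol too low.

Past the top, look at the same three bonds again, now asking where O8 stands between its two carbons and how the small ring is doing: 76% into the stretch of the path in which the bonds change, the electronic energy at B3LYP-D3(BJ)/def2-SVP in the gas phase stands at 71.9 kcal/mol above the minimum at the reactant end of the path; C7-C9 is 1.51 Å long (bond order 0.85), C5-O8 is 1.54 Å long (0.86), C7-O8 is 1.92 Å long (0.25).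

Then the question of how the changes are spread over the path. For the ring-closing bond, C7-C9 is half changed at 42% of the stretch of the path in which the bonds change. For the two bonds to oxygen, C5-O8 is half changed at 48% of that stretch, and C7-O8 is half changed at 50% of that stretch. On the shape of the path: the blind forecast that the path would run in two stages does not hold: the path runs in one stage. On the sequence: the forecast that C7-C9 would change before C7-O8 along the path has the numbers leaning for it: they put C7-C9 ahead, though not by enough on every measure for a firm call.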